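We write the step on the board: `CC[C:2](=[O:8])/[C:3](OC(C)=O)=[C:6](/C)[O:9][C:5](C)=O>>CC/[C:2]([O:8][C:5](C)=O)=[C:3](\OC(C)=O)[C:6](C)=[O:9]`.

The forecaster thought of an acetyl group travelling from the enol oxygen O9 to the ketone oxygen O8 across the conjugated backbone.

The step drawn here, read from left to right, is a 1,5-shift of an acyl group between the two oxygens of an enol ester of a 1,3-dicarbonyl compound.

Let us read the drawing slowly. On the left, O9 carries the acetyl carbon C5 and is bonded to C6, the carbon that bears the methyl group. O8 is the ketone oxygen on C2, the carbon that bears the ethyl group. C3 stands between C2 and C6 and carries a second acetoxy group. On the right, C5 is bonded to O8, and O9 has become the ketone oxygen on C6. So O8-C5 forms and O9-C5 breaks. Along the backbone, C2-C3 rises to a double bond and C6-O9 rises to a double bond. O8-C2 drops to a single bond, and C3-C6 drops to a single bond.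

The forecaster pictured O8, C2, C3, C6, O9 and C5 as one cyclic array. It reasoned that a single cyclic transition state should carry the transfer, with C5 pseudo-tetrahedral and partly bonded to both oxygens. The forecaster reasoned that the product should be the same type of molecule as the reactant, differing in which side carries the ethyl and which the methyl. It concluded that the step should be close to thermoneutral and that the transition state should lie centrally. The forecaster judged O8 a modest nucleophile. It expected the barrier to be paid mostly by distorting C5 toward a tetrahedral geometry while both carbon-oxygen bonds stay long and partial. The forecaster judged the transfer feasible thermally but not fast. It expected the forming and breaking bonds to be stretched at the transition state, with the breaking bond marginally the shorter of the two. It reasoned that the reactant side should keep the conjugated ketone on the ethyl-bearing carbon.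

Now we turn to the calculation, and we begin with the energies.

What follows is electronic energy at ωB97M-V/def2-TZVP on geometries from B3LYP-D3(BJ)/def2-SVP in the gas phase wherever nothing else is named, with each barrier counted from the reactant at its lowest located minimum.

Comparing the two sides of the step, the calculation has a reaction energy of 0.3 kcal/mol in electronic energy between the separate, relaxed molecules of the two sides at ωB97M-V/def2-TZVP//B3LYP-D3(BJ)/def2-SVP in the gas phase.

How high is the climb between them? We arrive at a barrier in electronic energy above the reactant at its lowest located minimum at ωB97M-V/def2-TZVP//B3LYP-D3(BJ)/def2-SVP in the gas phase that comes to 15.8 kcal/mol.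

The blind forecast of 30.0 kcal/mol for the barrier in electronic energy above the reactant at its lowest located minimum at ωB97M-V/def2-TZVP//B3LYP-D3(BJ)/def2-SVP in the gas phase lies 14.2 kcal/mol over the calculated value.

The path has a single stage.

For the geometry, we note the two bonds at C5 where each is complete: the structures have O9-C5 measuring 1.39 Å at the reactant end of the path and O8-C5 measuring 1.39 Å at the product end of the path.

Now the transition state itself, and the two bonds at C5. The optimised structure has O8-C5 measuring 1.76 Å at the transition state.

The forecast of 1.92 Å for O8-C5 is 0.16 Å longer than the calculated value.

On the other side of C5 we find O9-C5 measuring 1.75 Å.

The forecast of 1.88 Å for O9-C5 is 0.13 Å longer than the calculated value and counts as a hit.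

What does the bonding look like at that point?

The bond orders are of Wiberg's kind, in the IAO basis and the charges are IAO charges, at B3LYP-D3(BJ)/def2-SVP.

Around C5 we find O8-C5 with a bond order of 0.45 at the transition state and O9-C5 with a bond order of 0.47. The backbone has C2-C3 with a bond order of 1.32 and C3-C6 with a bond order of 1.32, and the bonds from the two oxygens into it show O8-C2 with a bond order of 1.41 and C6-O9 with a bond order of 1.40.

How far have the two bonds at C5 come? O8-C5 stands at 46% of its change in bond order, and O9-C5 stands at 53% of its change in bond order.

On average the two forming and breaking bonds stand at 49% of their change in bond order, with a synchronicity of 0.94 at the transition state.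

The blind forecast that the transition state would be central holds: this is a central transition state.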